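`FC(F)(F)[CH:5]=[CH2:2].Fc1cc(F)cc([C:4](=[O:8])[O:6][OH:7])c1`

A trifluoromethyl group and one hydrogen sit on C5, and two hydrogens on C2, in the reaction `FC(F)(F)[CH:5]=[CH2:2].Fc1cc(F)cc([C:4](=[O:8])[O:6][OH:7])c1>>FC(F)(F)[C@H:5]1[CH2:2][O:7]1.Fc1cc(F)cc([C:4]([OH:8])=[O:6])c1`. On the peracid, O7 carries H7 and is bonded to O6, and O6 is bonded to C4, which also bears O8 as its carbonyl oxygen and a benzene ring with two fluorine atoms, both meta to C4. The step drawn here, read from left to right, is an epoxidation of an alkene by a peracid (the Prilezhaev reaction). The left side holds the alkene `[CH2:2]=[CH:5]C(F)(F)F`, with its double bond between C2 and C5, and the peracid `[O:8]=[C:4]([O:6][OH:7])c1cc(F)cc(F)c1`, whose peroxy unit ends in the O7-H7 bond. The right side holds the epoxide `FC(F)(F)[C@H:5]1[CH2:2][O:7]1` and the carboxylic acid `[O:6]=[C:4]([OH:8])c1cc(F)cc(F)c1`, which has the skeleton of the peracid minus O7. The epoxide is a three-membered ring of two carbons and one oxygen, with the trifluoromethyl group on one ring carbon. Its ring atoms are O7, C2 and C5: C2-O7 and C5-O7 are the new bonds, and C2-C5 drops to a single bond. O7 passes from O6 to the alkene carbons, and the O7-O6 bond breaks. H7 passes from O7 to O8: the O7-H7 bond breaks and the H7-O8 bond forms. C4-O8 drops to a single bond, and O8 becomes the hydroxyl oxygen of the acid. O6-C4 rises to a double bond, and O6 becomes its carbonyl oxygen. C5 carries four different groups in the epoxide and is drawn with one configuration. Reaction energies are differences between the separate, relaxed molecules of the two sides; the energies are electronic, in the gas phase; the geometries come from B3LYP-D3(BJ)/def2-SVP and stay the same at both levels. The reaction energy of this step is -47.9 kcal/mol at B3LYP-D3(BJ)/def2-SVP, -45.0 kcal/mol at B3LYP-D3(BJ)/def2-TZVP, a shift of +2.9 kcal/mol. Among the 503 steps counted for this class, the shift has its median at +2.8 kcal/mol; +2.3 kcal/mol to +3.4 kcal/mol holds eight of ten; this step, one of those counted, lies inside that span. For a further step in this class, add 2.8 kcal/mol to the value at B3LYP-D3(BJ)/def2-SVP, and the result estimates that step's reaction energy at B3LYP-D3(BJ)/def2-TZVP, with a margin of 0.6 kcal/mol, that span's farthest reach from its median; what the margin covers is the shift's spread among the counted steps, not the error of either level. On this step: -47.9 kcal/mol plus 2.8 kcal/mol gives -45.1 kcal/mol, where B3LYP-D3(BJ)/def2-TZVP gives -45.0 kcal/mol, 0.1 kcal/mol away, inside the margin.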